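`COC[C@H:1]1C[NH:5]1`

Let us start with the bonds. C1-H1 breaks and N5-H1 forms, and that is the whole list. On the board we have `COC[C@H:1]1C[NH:5]1`, a three-membered ring of two carbons and one nitrogen, with a methoxymethyl group on C1. C1 and N5 are direct neighbours in that ring, so H1 moves from one atom to the atom next door. What we arrive at is `COC[C-:1]1C[NH2+:5]1`: C1 is left with a formal negative charge, N5 now bears two hydrogens and a formal positive charge, and the ring itself stays closed as drawn. The methoxymethyl group takes no part in the bond changes.

Now we need energies, and with them a convention. For everything that comes next, barriers are counted from the minimum at the reactant end of the path; unless something else is named they are given in electronic energy, in the gas phase, at B3LYP-D3(BJ)/def2-SVP. The saddle point and the minima on both sides of it were optimised at B3LYP-D3(BJ)/def2-SVP, and each of the other levels is a single point on those structures.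

We put two questions on the board. How high is the barrier for this hydrogen shift? And what happens to that number when we go from the geometry's own level to each of the others?

We take the shifts one level at a time, beginning with the parent level that lacks the dispersion term. Here, set against B3LYP-D3(BJ)/def2-SVP, B3LYP/def2-SVP//B3LYP-D3(BJ)/def2-SVP moves the barrier, counted from the minimum at the reactant end of the path, by 0.2 kcal/mol, which counts as about the same, both in electronic energy in the gas phase. Next on our list is the level with the triple-zeta basis set, and there, set against B3LYP-D3(BJ)/def2-SVP, M06-2X/def2-TZVP//B3LYP-D3(BJ)/def2-SVP raises the barrier, counted from the minimum at the reactant end of the path, by 1.7 kcal/mol, both in electronic energy in the gas phase. For the remaining level, set against B3LYP-D3(BJ)/def2-SVP, ωB97M-V/def2-TZVP//B3LYP-D3(BJ)/def2-SVP moves the barrier, counted from the minimum at the reactant end of the path, by 0.4 kcal/mol, which counts as about the same, both in electronic energy in the gas phase.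

Then we write the barriers themselves underneath, keeping the levels in the order we have just used. For the transfer of H1 from C1 to N5, the barrier in electronic energy above the minimum at the reactant end of the path in the gas phase, always with the saddle point and the minima on both sides as optimised at B3LYP-D3(BJ)/def2-SVP, comes to 64.0 kcal/mol at B3LYP-D3(BJ)/def2-SVP, 64.2 kcal/mol at B3LYP/def2-SVP, 65.7 kcal/mol at M06-2X/def2-TZVP and 63.6 kcal/mol at ωB97M-V/def2-TZVP.

That leaves the other end of the path, the charge-separated species we drew on the right. Where does it lie relative to the aziridine we started from? For the geometry's own level the calculation returns a 47.8 kcal/mol reaction energy in electronic energy between the minima at the two ends of the path at B3LYP-D3(BJ)/def2-SVP in the gas phase. With the dispersion term left out we have a 48.2 kcal/mol reaction energy in electronic energy between the minima at the two ends of the path at B3LYP/def2-SVP//B3LYP-D3(BJ)/def2-SVP in the gas phase. The third level on our list comes out with a 47.4 kcal/mol reaction energy in electronic energy between the minima at the two ends of the path at M06-2X/def2-TZVP//B3LYP-D3(BJ)/def2-SVP in the gas phase. The fourth one yields a 46.5 kcal/mol reaction energy in electronic energy between the minima at the two ends of the path at ωB97M-V/def2-TZVP//B3LYP-D3(BJ)/def2-SVP in the gas phase.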